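In `CC(=O)[N-:3]/[N+:8](C)=[N:4]/C.C1[CH:5]=[CH:9]1>>CC(=O)[N:3]1[N:8](C)[N:4](C)[C@@H:5]2C[C@H:9]12`, which bonds have to be made, which have to give way, and what stands at the atoms that react?

As drawn, from left to right, this step is a 1,3-dipolar cycloaddition of an azimine to an alkene.

Two bonds have to be made, N4-C5 and N3-C9, and each joins an end nitrogen of the chain N3, N8, N4 to a carbon of the alkene. Two double bonds give way: N4-N8 drops to a single bond, and C5-C9 drops to a single bond. Take the azimine. It is an open chain of three nitrogens. N3, at one end, carries the negative formal charge and an acetyl group. N8, in the middle, carries the positive formal charge and a methyl group. N4, at the other end, is joined to N8 by the double bond and carries a methyl group of its own. The alkene is cyclopropene: C5 and C9 are its two doubly bonded carbons, each with one hydrogen, and a methylene group bonded to both closes a three-membered ring. The product has no formal charges, and N3, N8, N4, C5 and C9 make up a five-membered ring. That ring shares C5-C9 with the three-membered ring.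

The structures are the gas-phase ones throughout, and a solvent model is laid on them in single-point calculations; one level serves throughout, B3LYP-D3(BJ)/def2-SVP, and the energies are electronic; a barrier is counted from the separated molecules. The transition state computed for this step is the endo one; the exo one lies lower in energy.

From a conductor-like polarizable continuum model of acetonitrile to the SMD (solvation model based on density) continuum model of acetonitrile this step's barrier goes from 3.4 kcal/mol to 3.0 kcal/mol: a change of -0.4 kcal/mol.

Among the steps counted for the class, 224 in all, the barrier shifts by a median of -0.7 kcal/mol, in eight of ten steps by -1.2 kcal/mol to -0.3 kcal/mol; this step is one of the counted; it lies within that span.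

For a further step that belongs to this class, take 0.7 kcal/mol off the value in the conductor-like model of acetonitrile, and the result estimates that step's barrier in the SMD model of acetonitrile, plus or minus 0.5 kcal/mol (so far does the span reach from its median); the margin tells how well the one model's barrier can stand in for the other's, nothing on either model's accuracy; more than half of the median shift is margin here (0.5 kcal/mol of 0.7 kcal/mol): the direction carries to a further step, the size much less so.

Worked through for this step, 3.4 kcal/mol less 0.7 kcal/mol equals 2.7 kcal/mol; computed in the SMD model of acetonitrile, the barrier is 3.0 kcal/mol, a distance of 0.3 kcal/mol, inside the margin; with nothing taken off the gap would be 0.4 kcal/mol.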